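`CC(C)(C)[CH:3]=[N+:6]=[N-:2].C[C:1]#[CH:5]>>CC(C)(C)[C@@H:3]1[N:6]=[N:2][C:1](C)=[CH:5]1`

`COC(=O)[CH:3]=[N+:6]=[N-:2].C[C:1]#[CH:5]>>COC(=O)[C@H:3]1[N:6]=[N:2][C:1](C)=[CH:5]1`

The two reactions drawn here belong to one class: read from left to right, each is a 1,3-dipolar cycloaddition of a diazo compound to an alkyne.

Both reactions share one partner, propyne, whose triple bond C5-C1 joins the terminal carbon C5, which carries a hydrogen, to C1, which carries a methyl group. Both also share the diazo unit: C3 is double-bonded to the central nitrogen N6, which has a positive formal charge, and N6 is double-bonded to the terminal nitrogen N2, which has a negative formal charge. C3 bears one hydrogen and one further group. Two bonds form in each reaction, C3-C5 and N2-C1, and no bond breaks as drawn. C3-N6 drops to a single bond, and C5-C1 goes from a triple to a double bond. The one group that is changed stands on C3, an atom that gains a bond. In the tert-butyl member, C3 carries a tert-butyl group, a carbon bearing three methyl groups. In the methoxycarbonyl member, C3 carries a methyl ester, attached through its carbonyl carbon. Each product is a five-membered ring of C3, N6, N2, C1 and C5, with a double bond between the two nitrogens. C3 is the saturated ring atom and carries the changed group.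

The zero of both barriers is the separated molecules; the kind of energy and the medium stay the same throughout: electronic energy, in the gas phase; gaps of 1.0 kcal/mol or less are left uncalled; the geometries come from B3LYP-D3(BJ)/def2-SVP for both levels.

At M06-2X/def2-TZVP one finds a barrier of 16.5 kcal/mol for the tert-butyl member and of 22.0 kcal/mol for the methoxycarbonyl member; the tert-butyl member's is the lower by 5.5 kcal/mol.

For the tert-butyl member the barrier at ωB97M-V/def2-TZVP is 14.9 kcal/mol, for the methoxycarbonyl member it is 20.2 kcal/mol, a gap of 5.3 kcal/mol with the tert-butyl member as the lower.

Between M06-2X/def2-TZVP and ωB97M-V/def2-TZVP the two barriers move by -1.6 kcal/mol (the tert-butyl member) and -1.8 kcal/mol (the methoxycarbonyl member); taken as the methoxycarbonyl member's barrier less the tert-butyl member's, the gap is +5.5 kcal/mol at M06-2X/def2-TZVP and +5.3 kcal/mol at ωB97M-V/def2-TZVP, a move of 0.2 kcal/mol.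

For the 412 pairs counted in this class, which 386 reactions make up, a single barrier moves by a median of 1.7 kcal/mol, the gap of a pair by a median of 0.2 kcal/mol, signs left aside; eight of ten gaps stay within 0.5 kcal/mol; the order that is called at M06-2X/def2-TZVP, in 314 pairs, stands at ωB97M-V/def2-TZVP in 297, is turned round in none and is too close to call in 17; this pair is one of those counted.

For a further pair of this class, the gap at ωB97M-V/def2-TZVP is usually found within 0.5 kcal/mol of the gap at M06-2X/def2-TZVP; a barrier by itself moves by 1.7 kcal/mol in the median, at least twice as far as a gap (0.2 kcal/mol); how true either level is lies outside these numbers.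

Here the gap moves by 0.2 kcal/mol, which is within the allowance of 0.5 kcal/mol; the pair's order holds: the tert-butyl member has the lower barrier at M06-2X/def2-TZVP and at ωB97M-V/def2-TZVP.

How often such an estimate holds was counted on some computed cases of the class; for further cases it may hold less often.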